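Student: When the methyl group in `CONC(C)=C=O` moves from oxygen to carbon, where along the way does the top of the barrier lie, and how high is it?

Tutor: Start with what the drawing shows. In `C[C:2](=[C:7]=O)[NH:8][O:9][CH3:4]` the carbon C2 carries a methyl group, the nitrogen N8 and a double bond to C7. C7 is the central carbon of a ketene unit and is doubly bonded to an oxygen as well. N8 bears one hydrogen and the oxygen O9, and O9 bears the methyl carbon C4. In `C/[C:2](=[C:7](\[O-])[CH3:4])[NH+:8]=[O:9]` that methyl carbon sits on C7, the oxygen on C7 has a negative formal charge, and N8 has a positive one. So C4-O9 breaks and C4-C7 forms. N8-O9 rises to a double bond, and the bond from C7 to its oxygen drops to a single bond. The atoms C4, C7, C2, N8 and O9 make up a ring of five atoms at the transition state.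

What would one expect from these structures alone? The forecaster reasoned that a methyl group passing between two heavy atoms would go through an arrangement that is costly in itself. It reasoned that a product with separated charges would find no help in the gas phase, so the transition state should look like the product and should come late. The forecaster pictured O9 letting the methyl go as a cation-like fragment, which would then be caught by C7. The breaking bond was therefore expected to change before the forming one, and the path was expected to run in two stages through one transition state. The barrier was guessed from the cost of the transfer joined to the expected cost of the charge-separated product.

Now follow the path. Two conventions come in here: what follows is electronic energy at B3LYP-D3(BJ)/def2-SVP in the gas phase wherever nothing else is named, with each barrier counted from the minimum at the reactant end of the path, and bond orders are Wiberg bond orders in the IAO basis.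

Look at the methyl carbon and its two partners, O9 and C7, on the way up: 23% into the stretch of the path in which the bonds change, the electronic energy at B3LYP-D3(BJ)/def2-SVP in the gas phase stands at 34.7 kcal/mol above the minimum at the reactant end of the path; C4-C7 is 2.43 Å long (bond order 0.11), C4-O9 is 1.86 Å long (0.71).

Next, ask where the top is. In the calculation, the transition state lies at 41% of the stretch of the path in which the bonds change. On its position, the blind forecast that the transition state would be late does not hold: judged by how far the bond changes have come, the transition state is central.

How do the two bonds at C4 stand there? The computed bond orders say that at the transition state, C4-C7 is less advanced than C4-O9. Concerning the sequence over the whole path, the blind forecast that C4-O9 would change before C4-C7 along the path has the numbers leaning its way: they put C4-O9 ahead, though not by enough on every measure for a firm call. The forecast that the path would run in two stages does not hold: the path runs in one stage.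

Then the height. The path has a barrier in electronic energy above the minimum at the reactant end of the path at B3LYP-D3(BJ)/def2-SVP in the gas phase that comes to 41.9 kcal/mol. On the same geometries there is a barrier in electronic energy above the minimum at the reactant end of the path at ωB97M-V/def2-TZVP//B3LYP-D3(BJ)/def2-SVP in the gas phase that comes to 49.1 kcal/mol. As for the size of the barrier, the blind forecast of 37.0 kcal/mol for the barrier in electronic energy above the minimum at the reactant end of the path at B3LYP-D3(BJ)/def2-SVP in the gas phase lies 4.9 kcal/mol under the calculated value.

Finally, look at the same three atoms close to the product end, where the methyl carbon has settled beside C7: 96% into the stretch of the path in which the bonds change, the electronic energy at B3LYP-D3(BJ)/def2-SVP in the gas phase stands at 5.2 kcal/mol below the minimum at the reactant end of the path; C4-C7 is 1.69 Å long (bond order 0.91), C4-O9 is 2.39 Å long (0.03). At this level, the forecaster's expectation that the charge-separated product would cost energy does not hold.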